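`C[C:5]#[N+:9][CH2-:7].CC[C:3](C=O)=[CH2:4]>>CC[C@@:3]1(C=O)[CH2:7][N:9]=[C:5](C)[CH2:4]1`

`[CH:5]#[N+:9][CH2-:7].CC[C:3](C=O)=[CH2:4]>>CC[C@@:3]1(C=O)[CH2:7][N:9]=[CH:5][CH2:4]1`

One class holds both reactions shown: taken from left to right as drawn, either one is a 1,3-dipolar cycloaddition of a nitrile ylide to an alkene.

Same in both: the alkene on the left, with its terminal methylene carbon C4 double-bonded to C3, and C3 carrying an ethyl and a formyl group. Same too are the bonds that change. Its partner on the left is a nitrile ylide, a chain of three atoms C5, N9, C7: C5 triple-bonded to a positively charged N9, N9 single-bonded to C7, a methylene end with the negative charge. In the methyl member that is `[CH2-:7][N+:9]#[C:5]C`, in the hydrogen member `[CH:5]#[N+:9][CH2-:7]`. On the right stands one molecule per reaction, `CC[C@@:3]1(C=O)[CH2:7][N:9]=[C:5](C)[CH2:4]1` for the methyl member, `CC[C@:3]1(C=O)[CH2:4][CH:5]=[N:9][CH2:7]1` for the hydrogen member: a neutral five-membered ring of C3, C7, N9, C5 and C4. The right-hand side has two bonds the left-hand side lacks: C5-C4 forms and C7-C3 forms. C4-C3 drops to a single bond. The carbon-nitrogen triple bond of the left is a double bond on the right, and the formal charges are gone. No bond is lost outright. The one changed group sits on C5: a methyl group in the methyl member, a hydrogen atom in the hydrogen member. On both sides of each reaction it stands directly on C5, an atom whose bonds change, and on the right that puts it on the ring carbon double-bonded to N9.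

Either member's reaction energy is a difference between the separate, relaxed molecules of the two sides: right-hand side less left-hand side; lower means further towards the negative; at 1.0 kcal/mol or less apart, two reaction energies are too close to call; structures are not part of the comparison: reactants and products are the gas-phase ones in both media; the reaction energies compared are electronic ones, from the single level B3LYP-D3(BJ)/def2-SVP.

The methyl member has a reaction energy of -67.6 kcal/mol in the gas phase, the hydrogen member one of -65.8 kcal/mol: the methyl member is lower in reaction energy by 1.8 kcal/mol.

In a conductor-like polarizable continuum model of acetonitrile the methyl member shows a reaction energy of -67.6 kcal/mol, the hydrogen member one of -65.3 kcal/mol; the methyl member's reaction energy is the lower of the two, by 2.3 kcal/mol.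

The difference, the hydrogen member's reaction energy less the methyl member's, is what a formal exchange would cost or give: the hydrogen member's reaction forwards together with the methyl member's backwards.

The methyl member's reaction energy shifts by 0.0 kcal/mol between the gas phase and the conductor-like model of acetonitrile; the hydrogen member's shifts by +0.5 kcal/mol; the difference between the two changes by 0.5 kcal/mol, from +1.8 kcal/mol to +2.3 kcal/mol.

Within the class (328 counted pairs from 315 reactions), a reaction energy shifts by 0.5 kcal/mol in the median, a difference by 0.4 kcal/mol (sizes only); eight in ten differences change by 0.7 kcal/mol at most; for the 225 pairs that can be ranked in the gas phase, the ranking in the conductor-like model of acetonitrile is the same in 216, reversed in none and too close to call in 9; this pair was itself counted for the class.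

Looking ahead to the next pair of this class, the difference in the conductor-like model of acetonitrile can be put equal to the one in the gas phase, a rule that is off by 0.7 kcal/mol or less eight times out of ten; the lower member stays the lower in 216 of 225 pairs that can be ranked; one reaction energy alone shifts by 0.5 kcal/mol in the median, more than the 0.4 kcal/mol of a difference but short of double; the counts compare one setting with the other and give no verdict on the continuum model.

This pair's own difference changes by 0.5 kcal/mol between the two settings, within the rule's 0.7 kcal/mol; the methyl member stays the lower member, in the gas phase and in the conductor-like model of acetonitrile.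

How often such an estimate holds was counted on some computed cases of the class; for further cases it may hold less often.

With the geometries unchanged, a better level, ωB97M-V/def2-TZVP, gives gas-phase reaction energies of -75.4 kcal/mol for the methyl member and -72.9 kcal/mol for the hydrogen member.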